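`CO[C@:6]12[CH:2]=[CH:8][C@H:10]([C:9](=O)[O:3]1)[CH:11]=[C:1]2SC>>CO[c:6]1[cH:2][cH:8][cH:10][cH:11][c:1]1SC.O=[C:9]=[O:3]`

`CS[C:1]1=[CH:11][C@H:10]2[CH:8]=[CH:2][C@:6]1(C)[O:3][C:9]2=O>>CS[c:1]1[c:6](C)[cH:2][cH:8][cH:10][cH:11]1.O=[C:9]=[O:3]`

As drawn, from left to right, either reaction is a retro-Diels-Alder loss of carbon dioxide from the bicyclic adduct of a 2-pyrone and an alkyne.

What stays the same in the methoxy member and the methyl member is the cage. Each starting molecule is a bicyclic lactone with two bridgehead carbons, C6 and C10. Three bridges join them: C2 and C8, linked by a double bond; C1 and C11, also linked by a double bond; and the lactone bridge of O3 and C9, where C9 carries a carbonyl oxygen. The carbon atoms C6, C2, C8, C10, C11 and C1 form a six-membered ring, and C1 carries a methylthio group in each member. Two bonds break, C10-C9 and C6-O3, and no bond forms between atoms that were apart. O3-C9 rises to a double bond. The one group that changes is the one on C6: a methoxy group in the methoxy member, a methyl group in the methyl member. It stands directly on an atom that loses a bond, and the methylthio group stands on the neighbouring ring atom. The products are carbon dioxide, made of C9 and its two oxygens, and a benzene ring with substituents on the adjacent atoms C6 and C1.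

Each structure is the one optimised in the gas phase, with the solvent model added by a single-point calculation; a gap is called only where it is larger than 1.0 kcal/mol; a barrier means, for both members, the height above the reactant at its lowest located minimum; all barriers here are electronic energies from one level, B3LYP-D3(BJ)/def2-SVP.

In the gas phase, the methoxy member has a barrier of 8.9 kcal/mol and the methyl member one of 14.0 kcal/mol; between the two lies a gap of 5.1 kcal/mol, the methoxy member being the lower.

In a conductor-like polarizable continuum model of toluene the calculation gives 7.3 kcal/mol for the methoxy member and 13.1 kcal/mol for the methyl member, a gap of 5.8 kcal/mol with the methoxy member as the lower.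

Between the gas phase and the conductor-like model of toluene the two barriers move by -1.6 kcal/mol (the methoxy member) and -0.9 kcal/mol (the methyl member); the methyl member's barrier less the methoxy member's makes a gap of +5.1 kcal/mol before the change and of +5.8 kcal/mol after, a move of 0.7 kcal/mol.

Over 329 counted pairs, made of 247 reactions of this class, the median size of a barrier's move is 0.5 kcal/mol, that of a gap's move 0.2 kcal/mol; 0.4 kcal/mol or less is the move of eight gaps in ten; 129 of the pairs have a gap that is called in the gas phase: in the conductor-like model of toluene the order is kept in 115 of these, turned round in none and too close to call in 14; the class's count takes in this pair too.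

If a further pair of this class is in question, carry the gap over from the gas phase to the conductor-like model of toluene unchanged and allow 0.4 kcal/mol, which covers eight cases of ten; a single barrier is another matter: its median move, 0.5 kcal/mol, is at least twice the gap's, 0.2 kcal/mol; these numbers are on the change of medium alone, not on how true the continuum model is.

Worked on this pair: a move of 0.7 kcal/mol, beyond the allowance of 0.4 kcal/mol; the order of the two holds, with the methoxy member the lower in the gas phase as in the conductor-like model of toluene.

How often such an estimate holds was counted on some computed cases of the class; for further cases it may hold less often.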